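`CN(C)C(=O)[CH2:3][CH2:1][O:5][C:7](C)=[O:8]`

Notes to self. The ring of reacting atoms at the saddle point has six members, H3, C3, C1, O5, C7 and O8, in that order around and back to H3, and the amide carbonyl group there is s-cis to the forming C3-C1 double bond. The step as drawn: `CN(C)C(=O)[CH2:3][CH2:1][O:5][C:7](C)=[O:8]>>C[C:7]([OH:8])=[O:5].CN(C)C(=O)[CH:3]=[CH2:1]`. The step drawn here, read from left to right, is an ester pyrolysis (syn elimination of an acid from a carboxylic or carbonic ester).

The one reactant, `C[C:7](=[O:8])[O:5][CH2:1][CH2:3]C(=O)N(C)C`, is an acetate ester. On the acid side stands C7, the carbonyl carbon, which carries a methyl group, a double bond to O8 and a single bond to O5. On the alcohol side O5 is bonded to C1, a methylene carbon, and C1 is bonded to C3, a second methylene carbon. C3 bears H3, one further hydrogen and the carbonyl carbon of a dimethylamide group, whose nitrogen carries two methyl groups. The hydrogen that reacts therefore stands on the carbon next to the amide carbonyl, and the oxygen of the ester stands on the neighbouring carbon along the chain. The dimethylamide group and the methyl group on C7 keep their bonds as drawn.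

As drawn, two bonds break and one forms, and three further bonds change their order. C1-O5 breaks, and C3-C1 rises to a double bond: that new double bond is the mark of `[CH2:1]=[CH:3]C(=O)N(C)C`, the dimethylamide of acrylic acid, with a methylene end at C1. H3-C3 breaks and H3-O8 forms. O5-C7 rises to a double bond and C7-O8 drops to a single bond. In `C[C:7](=[O:5])[OH:8]`, acetic acid, O5 is now the carbonyl oxygen and O8 the hydroxyl oxygen bearing H3.

Both barriers count from the reactant at its lowest located minimum, at B3LYP-D3(BJ)/def2-SVP in the gas phase, with geometries and harmonic frequencies of that level; in this class one molecule passes through the saddle point. Vibrations keep half a quantum each even at absolute zero: the zero-point energy; its change on the way to the saddle point goes into the barrier. A correction of -3.9 kcal/mol leads from 41.3 kcal/mol in electronic energy to 37.4 kcal/mol with zero-point energy. In the 208 reactions counted for this class the median correction is -4.7 kcal/mol, four in five from -5.1 kcal/mol to -4.2 kcal/mol. Among these reactions a correction of -4.7 kcal/mol brought the electronic barrier to the one with zero-point energy, within a margin of 0.5 kcal/mol, in at least four cases in five. For this reaction the median correction gives 36.6 kcal/mol, the computed barrier 37.4 kcal/mol: a gap of 0.8 kcal/mol, outside the margin.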